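`COC(=O)C[N+:8](=[CH2:2])[O-:7].C1C[CH:3]=[CH:4]1`

In each member of this series a group sits on N8, the middle atom of a three-atom dipole whose ends are the methylene carbon C2 and the oxygen O7. The reaction of the (methoxycarbonyl)methyl member is drawn as `COC(=O)C[N+:8](=[CH2:2])[O-:7].C1C[CH:3]=[CH:4]1>>COC(=O)C[N:8]1[CH2:2][C@@H:4]2CC[C@@H:3]2[O:7]1`. The alkene that meets the dipole is the same throughout: cyclobutene, `[CH:3]1=[CH:4]CC1`, with its double bond between C3 and C4. Each dipole is drawn with a formal positive charge on N8 and a formal negative charge on O7. Besides `C=[N+]([O-])CC(=O)OC`, the set holds `C=[N+]([O-])C1CC1` with a cyclopropyl group, `C=[N+]([O-])c1ccccc1` with a phenyl group and `C=CC[N+](=C)[O-]` with an allyl group.

Two bonds form in every member, C2-C4 and O7-C3. C2-N8 drops to a single bond, and C4-C3 drops to a single bond as well. At the transition state the reacting atoms C2, C4, C3, O7 and N8 form a ring of five atoms. The drawn product, `COC(=O)C[N:8]1[CH2:2][C@@H:4]2CC[C@@H:3]2[O:7]1` for the first member, carries no formal charges. There N8 is bonded to C2, O7 and the varied group, and O7 is bonded to N8 and C3. Its five-membered ring shares C4-C3 with the four-membered ring of the former alkene.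

The bond from N8 to the varied group is drawn single on both sides of the reaction, and the group itself takes part in neither new bond. Its attached atom lies two bonds from C2 and two bonds from O7 in every member. Read by that attached atom, the members fall into two pairs. In the cyclopropyl and phenyl members N8 is bonded directly to a ring carbon, which belongs to a three-membered ring in one and to a six-membered ring in the other. In the (methoxycarbonyl)methyl and allyl members N8 is bonded to a methylene carbon, and a double bond lies one atom beyond it. That double bond is the carbon-oxygen double bond of the ester in one member and a terminal carbon-carbon double bond in the other.

What should these differences do to the barrier? The forecaster reasoned that the ranking would come down to how each group tunes the electron richness of the dipole. The forecaster argued that each group would also matter through the stabilization that it would lend the reactant and that would be lost as N8 became pyramidal. The forecaster reasoned that cyclobutene would act as a plain and fairly electron-rich alkene, and it mistakenly reasoned that the filled orbital of the dipole and the empty orbital of the alkene would control the reaction, whereas an electron-rich alkene reacts mainly through its own filled orbital and the empty orbital of the dipole. On its mistaken premise, the forecaster expected that donation at N8 would lower the barrier and that withdrawal would raise it. The cyclopropyl group was thought to donate through its bent ring bonds, and the forecaster expected that it would give the lowest barrier. The allyl group should behave as an ordinary alkyl substituent, and the forecaster judged that its remote double bond would be too far away to matter and that this member would come next. The ester one carbon from N8 should drain electron density from the dipole by its inductive pull, and the forecaster expected that this member would lie above the allyl member. The phenyl group should conjugate directly with the planar dipole, and the forecaster argued that this conjugation would be largely sacrificed as N8 pyramidalized and that the phenyl member would have the highest barrier of the set.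

Unless something else is named, an energy here is an electronic energy at ωB97M-V/def2-TZVP on geometries from B3LYP-D3(BJ)/def2-SVP in the gas phase and a barrier is counted from the separated molecules. Each member's transition state is the endo one; the exo paths are not compared here. The blind forecast that the barriers would rise in the order the cyclopropyl member, the allyl member, the (methoxycarbonyl)methyl member and the phenyl member does not hold: in rising order of the barrier in electronic energy above the separated molecules at ωB97M-V/def2-TZVP//B3LYP-D3(BJ)/def2-SVP in the gas phase: the phenyl member, 10.0 kcal/mol; the (methoxycarbonyl)methyl member, 13.0 kcal/mol; the allyl member, 14.5 kcal/mol, and the cyclopropyl member, 14.8 kcal/mol, about the same. The four members cover a range of 4.8 kcal/mol between the lowest and the highest value of the barrier in electronic energy above the separated molecules at ωB97M-V/def2-TZVP//B3LYP-D3(BJ)/def2-SVP in the gas phase in the series.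

How far have the two new bonds come at the saddle point? By bond order is meant the Wiberg bond order in the IAO basis, at B3LYP-D3(BJ)/def2-SVP. The transition state is early in all four members. Each forming bond can be followed on its own. C2-C4 has made 37% of its change in bond order at the transition state of the (methoxycarbonyl)methyl member, and O7-C3 has made 32% of its change in bond order. Then, C2-C4 has made 43% of its change in bond order at the transition state of the cyclopropyl member, and O7-C3 has made 32% of its change in bond order. For comparison, C2-C4 has made 36% of its change in bond order at the transition state of the phenyl member, and O7-C3 has made 28% of its change in bond order. Then, C2-C4 has made 39% of its change in bond order at the transition state of the allyl member, and O7-C3 has made 33% of its change in bond order.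

How evenly do the two forming bonds change? The calculation assigns a synchronicity of 0.92 at the transition state of the (methoxycarbonyl)methyl member and a synchronicity of 0.85 at the transition state of the cyclopropyl member. Beside these stand a synchronicity of 0.87 at the transition state of the phenyl member and a synchronicity of 0.92 at the transition state of the allyl member.

Now the reaction energies. In rising order of the reaction energy in electronic energy between the separate, relaxed molecules of the two sides at ωB97M-V/def2-TZVP//B3LYP-D3(BJ)/def2-SVP in the gas phase: the phenyl member, -47.0 kcal/mol, and the (methoxycarbonyl)methyl member, -46.4 kcal/mol, about the same; the allyl member, -44.4 kcal/mol, and the cyclopropyl member, -43.7 kcal/mol, about the same. Does the reaction energy go along with the barrier here?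

Among the four members, in every pair that differs in both, the lower barrier in electronic energy above the separated molecules at ωB97M-V/def2-TZVP//B3LYP-D3(BJ)/def2-SVP in the gas phase goes with the lower reaction energy between the separate, relaxed molecules of the two sides; in one further pair the barrier differs though the reaction energy does not.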